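Start with `O[C@@H:8]1CC/[C:9]1=[N:5]/[OH:6]`, the starting structure of the first reaction, and then with `C[O:3][C@@H:12](C)[C:10]#[CH:7]`, the starting structure of the second reaction.

The opening structure is a cyclobutane with two neighbouring ring carbons doing all the interesting work, and I read it the way I read any new intermediate on a group meeting slide, atom by atom. C9 is the ring carbon of an oxime: it is doubly bonded to N5, N5 carries O6, and O6 holds H6. Next to it in the ring stands C8, which bears a hydroxyl group, one hydrogen of its own and the marked stereocentre. The two remaining ring carbons are plain methylene groups, linking C8 back round to C9.

The other starting structure has no ring at all. It is a short open chain built around C12, a carbon that bears a methyl group, one hydrogen, a methoxy group through O3, and an alkyne. C10 is the inner carbon of that alkyne and C7 the terminal one, with a single hydrogen on it. The bond from O3 to C12 is the one to watch.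

Now the right-hand side of each arrow. The first reaction ends at `O[CH2:8]CC[C:9]#[N+:5][O-:6]`. The four-membered ring has gone. In its place stands an open chain: a hydroxyl group on C8, two methylene groups, then C9 at the chain end as part of a nitrile oxide, with a positive formal charge on N5 and a negative one on O6.

Getting there on the drawing takes several changes, and I count them off. C9-C8 breaks, and that is what opens the ring. O6-H6 breaks as well, which strips the oxime of its hydrogen. C8-H6 forms, which puts that same hydrogen on the old ring carbon, and C8 ends up as a methylene carbon with its hydroxyl group still in place. That hydroxyl group has an oxygen-hydrogen bond too, and that one stays as it is. One bond forms and two break in this reaction. N5-C9 rises to a triple bond, from the double bond of the oxime. The two methylene groups keep their hydrogens and end up as the middle of the chain. What is there at the end that was not there at the start is a nitrile oxide in place of the oxime, and a primary alcohol in place of a secondary one. The reacting atoms C8, C9, N5, O6 and H6 form a ring of five atoms at the transition state.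

The second reaction ends at `C[O:3][CH:7]=[C:10]=[CH:12]C`. The alkyne has gone and an allene stands in its place: C7, C10 and C12 in a row, joined by two double bonds. The methoxy group now sits on C7, and the methyl group has stayed on C12. O3-C12 breaks and O3-C7 forms, one bond of each kind, and that carries the methoxy group from one end of the three-carbon unit to the other. The methyl group on O3 comes along unchanged. C10-C7 drops to a double bond, from the triple bond of the alkyne. C12-C10 rises to a double bond, from the single bond of the starting structure. Each end carbon of the unit has one hydrogen on the left of the arrow and one on the right. The reacting atoms O3, C12, C10 and C7 form a ring of four atoms at the transition state. What is new at the end is an oxygen on an allene carbon, where the start had an oxygen on a saturated carbon next to an alkyne.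

Side by side, the two drawings share some plain features. Each is an isomerisation: every atom on the left of the arrow stands on the right, and nothing is added. Each moves something between two positions: a lone hydrogen in one case, a whole methoxy group in the other. At the bench I call the first a ring opening and the second a shift of a methoxy group along a three-carbon unit. The first reaction opens a ring and breaks a carbon-carbon bond; the second has no ring to open and breaks a carbon-oxygen bond. The first reaction's product carries formal charges, and the second's carries none. Nitrogen appears in the first reaction alone. Beyond these, the groups on the two drawings differ in much else. Read along the two lists of changing bonds, one or more of the bonds that form or break in the first reaction end at a hydrogen atom, in the second reaction none does; both start from one molecule and end as one; the two are paired because their electronic barriers lie within 5.0 kcal/mol, their heavy atoms within three, they share no molecule and are not of one class.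

The level is ωB97M-V/def2-TZVP on geometries from B3LYP-D3(BJ)/def2-SVP in the gas phase throughout; each barrier is counted from the minimum at the reactant end of the path. Zero-point and thermal terms come from a frequency calculation at B3LYP-D3(BJ)/def2-SVP, at 298.15 K.

The first reaction's barrier in kcal/mol: electronic energy 65.9; with zero-point energy 61.8; enthalpy 61.9; free energy (harmonic, 1 atm) 61.6; free energy (low modes after Grimme, 1 M) 61.6.

The second reaction's barrier in kcal/mol: electronic energy 64.7; with zero-point energy 63.0; enthalpy 62.7; free energy (harmonic, 1 atm) 63.5; free energy (low modes after Grimme, 1 M) 63.5.

Back at the drawings, each starting structure carries one marked stereocentre on a carbon bearing oxygen. A move of the standard state from 1 atm to 1 M changes neither free-energy barrier: one species goes in and one saddle point comes out in each reaction. The low modes' treatment after Grimme moves the first reaction's barrier by about 0.0 and the second's by about -0.1 kcal/mol in the last step, apart from the standard state.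

The first reaction's barrier is the higher by 1.2 kcal/mol in electronic energy and the lower by 1.9 kcal/mol in free energy (low modes after Grimme, 1 M): the two have changed places. Zero-point energy gives -2.4, the step to enthalpy +0.4, the step to free energy -1.1 and the last step 0.0 kcal/mol to the first reaction's barrier less the second's: in sum -3.1 kcal/mol, from +1.2 kcal/mol in electronic energy to -1.9 kcal/mol in free energy (low modes after Grimme, 1 M); a plus raises the first reaction's barrier against the second's. No other step moves the gap as far as zero-point energy does; in 74 of every 100 pairs of this kind (a hydrogen at the changing bonds in one reaction alone; both from one molecule to one) drawn as this one is, computed alike, in which one step leads at all, the same step leads. With zero-point energy the first reaction's barrier changes by -4.1 and the second reaction's by -1.7 kcal/mol: the lower step, by 2.4 kcal/mol, is the first reaction's.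

O6-H6 sits on the oxime group, on the oxygen hanging from N5, outside the four-membered ring. In the calculation, above 2,500 cm-1 the first reaction has seven modes in the reactant and six at the saddle point, the second eight and eight; in both the first count equals the number of bonds to hydrogen atoms; O6-H6, the one bond to hydrogen that breaks in the first reaction, stands beside one such mode that is missing at its saddle point; the second reaction has no bond to hydrogen that breaks and keeps every such mode.

The methylene groups and the oxime of the first reaction and the methyl groups of the second all carry bonds to hydrogen; with their stretches on one side and everything else on the other, the modes above 2,500 cm-1 move the first reaction's barrier by -5.3 and the second's by 0.0 kcal/mol: the first reaction's part is the lower by 5.3 kcal/mol; all other modes together move the first's by +1.2 and the second's by -1.7 kcal/mol.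

Our pair has one hydrogen on the move, in the drawing of the first reaction, and the zero-point step is the lower where a hydrogen is among the atoms whose bonds form or break, as in 79 of 100 pairs of this kind; here every pair of the kind is counted, whichever step leads, and only the two zero-point steps are compared. Stretches of bonds to hydrogen make up the modes above 2,500 cm-1; the first reaction's saddle point has one such stretch fewer than the reactant, that of the bond to hydrogen that breaks, and that stretch's zero-point energy comes off the barrier; the modes above 2,500 cm-1 put 5.3 kcal/mol between the two zero-point steps, and all other modes together take back 2.9 kcal/mol of it.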